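At the reactant end of the path every bond is still as drawn, and the molecule is `O=C1C=C(c2cccc(-c3cc(F)cc(F)c3)c2)OC1=O`. The path ends at `O=C=CC(=O)c1cccc(-c2cc(F)cc(F)c2)c1` and `[C-]#[O+]`, and with the reacting atoms labelled the whole step is `Fc1cc(F)cc(-c2cccc([C:8]3=[CH:7][C:6](=[O:9])[C:3](=[O:1])[O:10]3)c2)c1>>Fc1cc(F)cc(-c2cccc([C:8]([CH:7]=[C:6]=[O:9])=[O:10])c2)c1.[C-:3]#[O+:1]`. The step drawn here, read from left to right, is a loss of carbon monoxide from a furan-2,3-dione to an alpha-oxoketene.

As a synthetic chemist I start by walking round the ring, the way I do with any new building block. The reactant has a five-membered ring made of four carbons and one oxygen. Going round it, C8 is joined to O10 and carries a double bond to C7. C7 bears one hydrogen and is joined to C6. C6 carries the carbonyl oxygen O9 and is joined to C3. C3 carries the carbonyl oxygen O1 and closes the ring through O10. So C3 and C6 are neighbouring carbonyl carbons, and O10 is the ring oxygen between C3 and C8.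

The one substituent on the ring stands on C8. It is a phenyl ring that carries a second phenyl ring at its meta position, and that outer ring has two fluorines, each meta to the bond joining the two rings. C7 has just its hydrogen, and C3 and C6 bear nothing beyond their carbonyl oxygens.

Now the bookkeeping. Two bonds break: O10-C3 and C3-C6. These are the two ring bonds on C3, so C3 leaves with O1 as carbon monoxide, and the remaining atoms stay connected as one open chain. No bond forms between atoms that were apart; the rest is a change of order. C3-O1 rises to the triple bond of carbon monoxide. O10 stays on C8, and O10-C8 rises to a double bond, which makes a new ketone carbonyl right beside the aryl group. C7-C8 drops to a single bond. C6-C7 rises to a double bond, and with O9 on C6 that gives the ketene unit at the end of the chain. C7 keeps its hydrogen and links the ketone carbon C8 to the ketene carbon C6.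

At B3LYP-D3(BJ)/def2-SVP in the gas phase: electronic energies, counted from the minimum at the reactant end of the path; a bond's progress is the share made of its change in Wiberg bond order between the path's two ends. The step has a barrier of 28.2 kcal/mol and a reaction energy of +18.9 kcal/mol. The saddle point in numbers: O10-C3 2.07 Å (bond order 0.25) and C3-C6 2.08 Å (bond order 0.36). At the saddle point the two breaking bonds have come 67% of their way on the mean; its class, 158 steps computed alike, has a median of 69%, with eight of ten from 65% to 74%: this step lies inside that span. Of these steps the half with a reaction energy of +18.8 kcal/mol or under has its saddle points at a median of 67%, the other half at 72%: in this class the bonds have come less far at the saddle points of the less uphill steps; this step is of the more uphill half. Three classes computed alike, in the order of their median reaction energies, each with that median and with the median of how far the bonds have come at its saddle points: 196 steps of the kind a retro-Diels-Alder loss of dinitrogen from the bicyclic adduct of an azine and an alkene: -35.2 kcal/mol, 39%; 54 steps of the kind a ring closure of an alpha-diazoimine to a 1,2,3-triazole: -22.4 kcal/mol, 20%; this step's own class, 158 steps: +18.8 kcal/mol, 69%. Over the steps of this step's class the bond in O10-C3's place is the further along at the saddle point in 78 of every 100, the one in C3-C6's place in 0; in 22 the two are level or no call can be made; in this step O10-C3 is the further along. A next step of this step's class has 5 points to allow for around the class's median: eight of ten or more of its steps keep within that; less far the less uphill that next step is.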